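What can be read off the drawing alone? The reactant `C[C@H]1C[O:9][C@@H:3](C)[CH2:2]1` is a five-membered ring holding one oxygen, O9. C3 sits next to O9 and carries a methyl group and the hydrogen H3. Its other ring neighbour is the methylene carbon C2, which is joined in turn to the ring carbon that bears the second methyl group. In the product `CC(C[O+:9]=[C-:3]C)[CH3:2]` the ring is gone. C3-C2 breaks, C3-H3 breaks and C2-H3 forms, so C2 ends as a methyl terminus of an open chain. C3 keeps only O9 and its methyl group, drawn with a formal negative charge on carbon and a formal positive charge on oxygen. The reacting atoms C3, C2 and H3 form a ring of three atoms at the transition state.

What would one expect from this, with no number at hand? The forecaster reasoned that the reactant offers no leaving group and no unsaturation to take up the electrons. It reasoned that two bonds have to be given up in the same passage, with only the new bond to hydrogen and some added bonding to oxygen in return, so the barrier should be very large. The forecaster judged the product to lie well above the reactant, and it therefore expected a late transition state with the hydrogen almost across. On timing, the forecaster thought that the ring bond would stretch at the outset and that C2 would then pull H3 away from C3. The loss of the old bond to hydrogen was expected to start ahead of the making of the new one. From that asymmetry the forecaster inferred a path in two stages through a single transition state.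

Two conventions have to be fixed to test any of this. For the energies, energies are given in electronic energy at B3LYP-D3(BJ)/def2-SVP in the gas phase, unless something else is named, and a barrier is counted from the minimum at the reactant end of the path. For the bonds, bond orders are Wiberg bond orders in the IAO basis.

Where do the three atoms stand at the top of the path? The calculation gives this answer for H3 between its two carbons and for the ring bond: 43% into the stretch of the path in which the bonds change, the electronic energy at B3LYP-D3(BJ)/def2-SVP in the gas phase stands at 86.0 kcal/mol above the minimum at the reactant end of the path; C2-H3 is 1.35 Å long (bond order 0.41), C3-H3 is 1.28 Å long (0.52), C3-C2 is 2.25 Å long (0.47). How high is that as a barrier? The calculation gives an 86.0 kcal/mol barrier in electronic energy above the minimum at the reactant end of the path at B3LYP-D3(BJ)/def2-SVP in the gas phase, and beside it an 88.8 kcal/mol barrier in electronic energy above the minimum at the reactant end of the path at ωB97M-V/def2-TZVP//B3LYP-D3(BJ)/def2-SVP in the gas phase. On the height, the blind forecast of 90.0 kcal/mol for the barrier in electronic energy above the minimum at the reactant end of the path at B3LYP-D3(BJ)/def2-SVP in the gas phase came out 4.0 kcal/mol too high.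

Is this top a place where the bond changes are nearly done? By the calculation, the transition state lies at 43% of the stretch of the path in which the bonds change. On its position, the blind forecast that the transition state would be late does not hold: judged by how far the bond changes have come, the transition state is central.

What remains to be asked is where H3 has settled further on, and what is left between C3 and C2 there. According to the calculation, 73% into the stretch of the path in which the bonds change, the electronic energy at B3LYP-D3(BJ)/def2-SVP in the gas phase stands at 78.4 kcal/mol above the minimum at the reactant end of the path; C2-H3 is 1.12 Å long (bond order 0.81), C3-H3 is 1.69 Å long (0.14), C3-C2 is 2.48 Å long (0.13).

Does one bond to H3 go while the other waits? The calculation places the midpoints of the two: C3-H3 is half changed at 45% of the stretch of the path in which the bonds change, and C2-H3 is half changed at 46% of that stretch. On the sequence, the blind forecast that C3-H3 would change before C2-H3 along the path stays open: the calculation does not settle it. On the shape of the path as a whole, the forecast that the path would run in two stages does not hold: along the path the bonds change in one stage.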